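Which bonds change in this step, between which named atoms, and how high is its barrier?

The bonds change in a ring of six reacting atoms at the saddle point, in the reaction `CS[C:2](=[S:4])[O:5][CH2:6][C@H:3](C)c1ccccc1>>CS[C:2]([SH:4])=[O:5].C[C:3](c1ccccc1)=[CH2:6]`. As drawn, from left to right, this step is a Chugaev elimination. That ring holds H3, S4, C2, O5, C6 and C3, in this order around it.

The reactant `CS[C:2](=[S:4])[O:5][CH2:6][C@H:3](C)c1ccccc1` is a single molecule. At one end stands C2, a carbon that bears three groups: a methylthio group, S4 by a double bond and O5 by a single bond. O5 links C2 to C6, a methylene carbon with two hydrogens. C6 is joined to C3, and C3 is a stereocentre as drawn: it bears a methyl group, a phenyl group, H3 and C6. S4 and H3 are unbonded in the reactant, and the chain through C2, O5, C6 and C3 connects them. The methyl and phenyl groups on C3 and the methylthio group on C2 stand outside the six reacting atoms.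

Two bonds break, H3-C3 and C6-O5, and the one molecule parts into two. On one side, in `CS[C:2](=[O:5])[SH:4]`, H3-S4 forms, O5-C2 rises to a double bond and C2-S4 drops to a single bond. C2 now bears the methylthio group, a thiol sulfur and a carbonyl oxygen. On the other side, in `[CH2:6]=[C:3](C)c1ccccc1`, C3-C6 rises to a double bond. C3 now bears the methyl group, the phenyl group and the new double bond, and C6 is its methylene end.

B3LYP-D3(BJ)/def2-SVP, gas phase, for energies, geometries and harmonic frequencies alike; in this class one molecule passes through the saddle point, and both barriers count from the reactant at its lowest located minimum. Added here is the change in zero-point energy, the energy that a molecule's vibrations keep even at absolute zero. A correction of -4.4 kcal/mol leads from 37.9 kcal/mol in electronic energy to 33.5 kcal/mol with zero-point energy. 109 reactions counted for the class: a median correction of -4.5 kcal/mol, four in five between -5.2 kcal/mol and -3.6 kcal/mol. Taking 4.5 kcal/mol off the electronic barrier of each of these reactions gave the one with zero-point energy to within 0.9 kcal/mol in at least four cases in five: the margin to keep. Here: 33.4 kcal/mol with the median correction, 33.5 kcal/mol by the calculation: 0.1 kcal/mol apart, inside the margin.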